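Take this reaction, and begin by reading off the groups around the atoms that take part: `C[C:6](=O)[O:4]/[C:7](C)=[CH:8]\[C:3](C)=[N:9]\C1CC1>>C[C:6](=O)[N:9](C1CC1)/[C:3](C)=[CH:8]\[C:7](C)=[O:4]`. What sits on O4? An acetyl group, with its carbonyl carbon C6 bonded to O4. On its other side O4 is bonded to C7, which carries a methyl group and a double bond to C8. C8 bears one hydrogen and joins C3. C3 carries a second methyl group and a double bond to N9, and N9 bears the cyclopropyl group. So the reactant is an enol acetate at one end of the chain and an imine at the other. As drawn, O4 and C3 stand on the same side of the C8-C7 double bond.

Now look across the arrow. Where is the acetyl group in the product? On N9, which has become an amide nitrogen bearing C6, C3 and the cyclopropyl group. O4 has lost its acetyl group and is the oxygen of a ketone at C7. What must happen, then? N9-C6 forms and O4-C6 breaks, so the acetyl group passes from oxygen to nitrogen. The double bonds change places along the chain as well: the reactant has them between C7 and C8 and between C3 and N9, the product between O4 and C7 and between C3 and C8. The cyclopropyl group keeps its three-membered ring on both sides of the arrow. The methyl groups on C7 and C3 stay where they are.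

So how high is the barrier to this acetyl shift? No structure was relaxed in a solvent: each number there rests on single points at the gas-phase geometries and is set against the gas phase; energies are electronic, at B3LYP-D3(BJ)/def2-SVP, the barrier counted from the minimum at the reactant end of the path; 0.5 kcal/mol or less counts as about the same. For the passage of the acetyl group from O4 to N9 the calculation finds a barrier of 8.2 kcal/mol in the gas phase. Acetonitrile lowers the barrier by 1.2 kcal/mol in the conductor-like model and lowers it by 0.8 kcal/mol in SMD. Toluene lowers the barrier by 0.6 kcal/mol in the conductor-like model and lowers it by 0.4 kcal/mol in SMD: the second counts as about the same as in the gas phase. Of the two solvents in the conductor-like model, acetonitrile gives the lower barrier, by 0.6 kcal/mol. The charges are IAO charges. The labelled atoms are the acetyl carbon C6, the oxygen O4, the nitrogen N9 and the chain carbons C7, C8 and C3, and at them N9-C6 forms, O4-C6 breaks, C3-C8 and C7-O4 rise to double bonds, and N9-C3 and C8-C7 drop to single bonds. The labelled atoms bear about as much charge, whatever its sign, at the transition state as at the reactant end of the path. Of every 100 steps computed alike whose labelled atoms bear about as much charge, signs aside, at the transition state, acetonitrile in the conductor-like model lowers the barrier in 51, leaves it about the same in 33 and raises it in 16: this step is one of the 51 with the lower barrier; in SMD acetonitrile lowers this step's barrier.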